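The ring of `CC(=O)C1=CC(=O)C=CC1=O` has six atoms and holds two ring carbonyl groups, two carbon-carbon double bonds and one acetyl group. In the labelled drawing `CC(=O)C1=CC(=O)[CH:5]=[CH:6]C1=O`, the double bond C5-C6 bears hydrogen on both carbons, and each of these carbons is joined to a ring carbonyl carbon. In the second labelling, `CC(=O)[C:7]1=[CH:12]C(=O)C=CC1=O`, the other double bond, C7-C12, bears the acetyl group on C7 and hydrogen on C12. C7 is joined to the acetyl carbon and to a ring carbonyl carbon, and C12 is joined to the other ring carbonyl carbon. In the peracid `C[C:10](=[O:1])[O:8][OH:4]`, O4 bears H4 and is joined to O8, and O8 is joined to C10, which also bears the carbonyl oxygen O1.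

Two paths start from these molecules. Path 2 is drawn as `CC(=O)C1=CC(=O)[CH:5]=[CH:6]C1=O.C[C:10](=[O:1])[O:8][OH:4]>>CC(=O)C1=CC(=O)[C@@H:5]2[C@H:6](C1=O)[O:4]2.C[C:10]([OH:1])=[O:8]`, and path 1 as `CC(=O)[C:7]1=[CH:12]C(=O)C=CC1=O.C[C:10](=[O:1])[O:8][OH:4]>>CC(=O)[C@:7]12C(=O)C=CC(=O)[C@H:12]1[O:4]2.C[C:10]([OH:1])=[O:8]`. On path 2, C5-O4 and C6-O4 form; on path 1, C7-O4 and C12-O4 form. On both paths H4-O1 forms, while O4-H4 and O4-O8 break. C5-C6 drops to a single bond on path 2, and C7-C12 drops to a single bond on path 1; on both paths C10-O1 drops to a single bond and C10-O8 rises to a double bond. The ring products are `CC(=O)C1=CC(=O)[C@H]2O[C@H]2C1=O` on path 2 and `CC(=O)[C@@]12O[C@@H]1C(=O)C=CC2=O` on path 1, and both paths leave `CC(=O)O`.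

The forecaster reasoned that the alkene would act as the nucleophile toward O4. It reasoned that the acetyl group on C7 would pull electron density out of C7-C12. The forecaster expected that C7 and C12 would be less nucleophilic than C5 and C6. The acetyl group should also stand close to the incoming peracid and keep O4 from an ideal position over C7-C12. The forecaster thought that C5-C6 would be open from both faces. The forecaster expected that path 2 would have the lower barrier, mainly because of this added deactivation and obstruction.

What follows is electronic energy at ωB97M-V/def2-TZVP on geometries from B3LYP-D3(BJ)/def2-SVP in the gas phase, with each barrier counted from the separated molecules, wherever nothing else is named. The blind forecast that path 2 would have the lower barrier does not hold: the barrier in electronic energy above the separated molecules at ωB97M-V/def2-TZVP//B3LYP-D3(BJ)/def2-SVP in the gas phase on path 2, 29.1 kcal/mol, and that on path 1, 29.9 kcal/mol, are about the same.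

The geometries come next, and by bond order is meant the Wiberg bond order in the IAO basis, by charge the IAO charge, at B3LYP-D3(BJ)/def2-SVP. The optimised saddle structure for attack on C5 and C6 shows C5-O4 at 2.02 Å and C6-O4 at 1.93 Å and H4-O1 at 1.44 Å and O4-H4 at 1.07 Å and O4-O8 at 1.88 Å at the transition state of path 2. Attack on C7 and C12 passes through a structure with C7-O4 at 2.24 Å and C12-O4 at 1.78 Å and H4-O1 at 1.58 Å and O4-H4 at 1.03 Å and O4-O8 at 1.79 Å at the transition state of path 1. For the two carbon-oxygen bonds on each path, C5-O4 at the transition state of path 2, 2.02 Å, is longer than C6-O4, 1.93 Å, and C7-O4 at the transition state of path 1, 2.24 Å, is longer than C12-O4, 1.78 Å.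

Progress on path 2 can be read bond by bond. At the transition state of path 2, C6-O4 is further along than H4-O1, and at the transition state of path 2, H4-O1 and O4-H4 are about equally far along. For the peroxide bond, O4-O8 is further along than H4-O1 at the transition state of path 2. Path 1 raises the same questions. At the transition state of path 1, C7-O4 is less advanced than C12-O4, and at the transition state of path 1, C7-O4 is less advanced than O4-O8. Its hydrogen transfer is placed by two further facts: at the transition state of path 1, C12-O4 is further along than H4-O1, and at the transition state of path 1, H4-O1 and O4-H4 are about equally far along. Across the two paths, the transition state is early in both paths.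

Returning to the energies, the barrier in electronic energy above the separated molecules at ωB97M-V/def2-TZVP//B3LYP-D3(BJ)/def2-SVP in the gas phase of path 1 and that of path 2 lie 0.8 kcal/mol apart, which counts as about the same. Path 2 and path 1 lie too close to name a winner.

Set side by side, the saddle structures differ at the peroxide bond, where O4-O8 at the transition state of path 1, 1.79 Å, is shorter than that bond at the transition state of path 2, 1.88 Å. The bonds to H4 offer two further contrasts: H4-O1 at the transition state of path 2, 1.44 Å, is shorter than that bond at the transition state of path 1, 1.58 Å, and O4-H4 at the transition state of path 1, 1.03 Å, is shorter than that bond at the transition state of path 2, 1.07 Å. Now the charges. The two paths are about the same in the charge on H4 and the charge on O1, all at the transition state. At the two peroxide oxygens, the charge on O4 at the transition state of path 1, -0.31 e, is more positive than that at the transition state of path 2, -0.35 e, and the charge on O8 at the transition state of path 1, -0.28 e, is more positive than that at the transition state of path 2, -0.34 e.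

For the overall change, the reaction energy in electronic energy between the separate, relaxed molecules of the two sides at ωB97M-V/def2-TZVP//B3LYP-D3(BJ)/def2-SVP in the gas phase on path 2, -44.6 kcal/mol, and that on path 1, -43.7 kcal/mol, are about the same. The barrier in electronic energy above the separated molecules at B3LYP-D3(BJ)/def2-SVP in the gas phase on path 1, 16.2 kcal/mol, is lower than that on path 2, 17.4 kcal/mol.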